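In the reaction as drawn, `C[C:6](=O)[N:1](C)/[CH:5]=[N:9]/c1cccc(Cl)c1>>C[C:6](=O)[N:9](c1cccc(Cl)c1)/[CH:5]=[N:1]/C`, N1 of the reactant carries a methyl group, the acetyl carbon C6 and the methine carbon C5, while N9, joined to C5 by a double bond, carries a phenyl ring with a chlorine atom meta to the point of attachment. As drawn, from left to right, this step is a 1,3-shift of an acyl group between the two nitrogens of an amidine. C5 stands between the two nitrogens and bears one hydrogen. C6 bears the carbonyl oxygen and a methyl group of its own. The bond C6-N9 forms and the bond C6-N1 breaks, so C6 passes from N1 to N9. N1-C5 rises to a double bond, and C5-N9 drops to a single bond. The product is again an amidine, in which N9 has three carbon neighbours, namely C6, C5 and a ring carbon, and N1 has two, namely C5 and the methyl carbon. A solvent model enters by single points alone, on the geometries optimised in the gas phase; every barrier here is an electronic energy at B3LYP-D3(BJ)/def2-SVP; a barrier is counted from the reactant at its lowest located minimum. This step's barrier is 39.0 kcal/mol in the gas phase and 38.6 kcal/mol in a conductor-like polarizable continuum model of toluene, a shift of -0.4 kcal/mol with the change of medium. Across the 86 steps counted in this class, eight of ten shifts lie from -2.0 kcal/mol to -0.4 kcal/mol, around a median of -1.1 kcal/mol; this step belongs to those counted and lies at the upper edge of that span. When a further step of the class is taken up, the class's rule gives that step's barrier in the conductor-like model of toluene as the one in the gas phase less 1.1 kcal/mol, in most cases within 0.9 kcal/mol, the span's greatest distance from the median; the margin speaks of the shift alone and leaves open whether the continuum model is right; at 0.9 kcal/mol the margin is over half of the median's 1.1 kcal/mol: the rule says which way the barrier shifts rather than how far. With this step's own numbers the rule reads 39.0 kcal/mol less 1.1 kcal/mol, or 37.9 kcal/mol, while the conductor-like model of toluene gives 38.6 kcal/mol, so that 0.7 kcal/mol lies between the two, inside the margin; with nothing taken off the gap would be 0.4 kcal/mol: on this step the rule does worse than leaving the barrier as it is.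

How often such an estimate holds was counted on some computed cases of the class; for further cases it may hold less often.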